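`CC(=O)O/[CH:4]=[CH:3]/[CH:1]=[CH:7]/C.N#C[C:8]#[CH:6]>>CC(=O)O[C@H:4]1[CH:3]=[CH:1][C@@H:7](C)[CH:6]=[C:8]1C#N`

`CO/[CH:4]=[CH:3]/[CH:1]=[CH:7]/C.N#C[C:8]#[CH:6]>>CO[C@@H:4]1[CH:3]=[CH:1][C@H:7](C)[CH:6]=[C:8]1C#N`

As drawn, from left to right, either reaction is a Diels-Alder reaction with an alkyne as the dienophile.

One change separates the two structures: the group on C4 is acetoxy in the acetoxy member and methoxy in the methoxy member, attached through its oxygen in each case. The rest of the drawing is shared, except that the products are drawn with opposite handedness; the hand is arbitrary, as each reaction gives both enantiomers. Each diene is an open chain with double bonds C3-C4 and C7-C1, joined by the single bond C1-C3, and a methyl group on C7. The partner is the same in both: an alkyne with the triple bond C6-C8, a hydrogen on C6 and a cyano group on C8.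

Two bonds form, C7-C6 and C4-C8, and as drawn no bond breaks. C3-C4 and C7-C1 each drop to a single bond, C1-C3 rises to a double bond, and C6-C8 goes from triple to double. The changed group sits directly on C4, a reacting atom and one end of the diene. The methyl group sits on the other end, C7.

Each product is a six-membered ring of C4, C3, C1, C7, C6 and C8, with double bonds C1-C3 and C6-C8. C4 carries its oxygen group and a hydrogen, C7 its methyl group and a hydrogen, and both are stereocentres. The cyano group stays on C8, next to C4.

Every barrier below is an electronic energy at B3LYP-D3(BJ)/def2-SVP; the energies in both media rest on the geometries optimised in the gas phase; a gap is called only where it is larger than 1.0 kcal/mol; the two barriers have the same kind of zero: the separated molecules.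

The acetoxy member's barrier stands at 8.1 kcal/mol and the methoxy member's at 9.3 kcal/mol in the gas phase; between the two lies a gap of 1.2 kcal/mol, the acetoxy member being the lower.

The barriers in a conductor-like polarizable continuum model of toluene are 8.7 kcal/mol for the acetoxy member and 9.0 kcal/mol for the methoxy member; at 0.3 kcal/mol apart the two are too close to call.

From the gas phase to the conductor-like model of toluene the acetoxy member's barrier moves by +0.6 kcal/mol and the methoxy member's by -0.3 kcal/mol; with its sign, as the methoxy member's barrier less the acetoxy member's, the gap reads +1.2 kcal/mol and then +0.3 kcal/mol: a move of 0.9 kcal/mol.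

With 95 pairs of 130 reactions of this class counted, a barrier's move has a median size of 0.5 kcal/mol, a gap's move one of 0.2 kcal/mol, and eight of ten gaps move by no more than 0.4 kcal/mol; the order that is called in the gas phase, in 60 pairs, stands in the conductor-like model of toluene in 58, is turned round in none and is too close to call in 2; this pair is among those counted.

Where a further pair of the class comes in, the estimate of the gap in the conductor-like model of toluene is the gap in the gas phase, to within 0.4 kcal/mol in eight cases of ten; the barriers themselves move at least twice as far: 0.5 kcal/mol in the median against 0.2 kcal/mol; what is counted is what the change of medium does to a pair's gap, not the error of the continuum model.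

For this pair the gap's move is 0.9 kcal/mol: beyond the 0.4 kcal/mol that covers eight cases of ten; the pair's order, called in the gas phase, comes too close to call in the conductor-like model of toluene.

How often such an estimate holds was counted on some computed cases of the class; for further cases it may hold less often.

Outside that comparison, on the same geometries, the more reliable ωB97M-V/def2-TZVP gives gas-phase barriers of 15.5 kcal/mol for the acetoxy member and 16.7 kcal/mol for the methoxy member.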